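Three things have to happen to `C[CH2:5][NH:3][CH2:4][C:7]#[N:6]` in this step. The bond C5-H5 breaks, the bond N3-C4 breaks, and the bond N6-H5 forms. Around these, C5-N3 rises to a double bond, C4-C7 rises to a double bond, and the triple bond C7-N6 drops to a double bond. The molecule comes apart into two fragments: `[H]/[N:3]=[CH:5]/C`, which keeps the ethyl carbon skeleton and N3, and `[NH:6]=[C:7]=[CH2:4]`, which carries the old cyano group with H5 now on its nitrogen.

Counting round the atoms involved, H5, C5, N3, C4, C7 and N6, gives a ring of six reacting atoms at the saddle point. H5 travels from the carbon next to the amine nitrogen to the nitrogen at the other end of the chain, while the link in the middle lets go.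

For a chemist who wants to use a calculated barrier, two questions are open. How high is the climb to this saddle point? And how much does the number move when the same geometries are handed to another method?

A word on conventions comes before any energy: what follows is electronic energy at B3LYP-D3(BJ)/def2-SVP in the gas phase wherever nothing else is named, with each barrier counted from the minimum at the reactant end of the path. The saddle point and the minima on either side of it were optimised at B3LYP-D3(BJ)/def2-SVP, and every other method was applied as a single point on those structures.

For the climb, on the geometries optimised at B3LYP-D3(BJ)/def2-SVP, the saddle point's and those of the minima on both sides, the barrier in electronic energy above the minimum at the reactant end of the path in the gas phase comes to 60.9 kcal/mol at B3LYP/def2-SVP, 67.8 kcal/mol at ωB97M-V/def2-TZVP and 59.7 kcal/mol at B3LYP-D3(BJ)/def2-SVP.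

What does the reaction cost overall, from one end of the path to the other? The calculation gives a reaction energy of 28.3 kcal/mol in electronic energy between the minima at the two ends of the path at B3LYP/def2-SVP//B3LYP-D3(BJ)/def2-SVP in the gas phase. Next it gives a reaction energy of 29.3 kcal/mol in electronic energy between the minima at the two ends of the path at B3LYP-D3(BJ)/def2-SVP in the gas phase. The third method gives a reaction energy of 30.5 kcal/mol in electronic energy between the minima at the two ends of the path at ωB97M-V/def2-TZVP//B3LYP-D3(BJ)/def2-SVP in the gas phase.

Now the shifts in the barrier against the geometry's own method. As for the dispersion correction, at B3LYP-D3(BJ)/def2-SVP, in electronic energy, the D3(BJ) dispersion term lowers the barrier, counted from the minimum at the reactant end of the path, by 1.2 kcal/mol. As for the change of functional and basis set, going from B3LYP-D3(BJ)/def2-SVP to ωB97M-V/def2-TZVP//B3LYP-D3(BJ)/def2-SVP, in electronic energy in the gas phase, raises the barrier, counted from the minimum at the reactant end of the path, by 8.1 kcal/mol.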